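Which bonds have to be made and broken in `C[C:3]1=[CH:5][CH:4]=[C:6](C(=O)C(F)(F)F)[CH2:2][S:7](=O)(=O)[CH2:8]1>>C[C:3](/[CH:5]=[CH:4]\[C:6](C(=O)C(F)(F)F)=[CH2:2])=[CH2:8].O=[S:7]=O`?

Two bonds have to break, C2-S7 and C8-S7, and the drawing makes no bond between atoms that were unconnected. As drawn, from left to right, this step is a cheletropic loss of sulfur dioxide from a 2,7-dihydrothiepine 1,1-dioxide to a hexa-1,3,5-triene whose middle double bond is cis along the chain.

Start with the reactant, `C[C:3]1=[CH:5][CH:4]=[C:6](C(=O)C(F)(F)F)[CH2:2][S:7](=O)(=O)[CH2:8]1`, a seven-membered ring of six carbons and one sulfur. S7 carries two doubly bonded oxygens and is joined to the methylene carbons C2 and C8. C2 is attached to C6, which bears a carbonyl group that in turn carries a trifluoromethyl group. C8 is attached to C3, which bears a methyl group. C3 is doubly bonded to C5, C6 is doubly bonded to C4, and C4 and C5, each carrying one hydrogen, are joined to each other.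

Now read across the arrow. S7 leaves with its two oxygens as sulfur dioxide, `O=S=O`, and the ring opens to the chain `[CH2:8]=[C:3](C)/[CH:5]=[CH:4]\[C:6](=[CH2:2])C(=O)C(F)(F)F`, which runs from C8 through C3, C5, C4 and C6 to C2. C2-C6 rises to a double bond, and C3-C8 rises to a double bond, which makes C2 and C8 the methylene ends of the chain. C4-C5 rises to a double bond, while C6-C4 and C5-C3 each drop to a single bond.

Every barrier is taken from the reactant at its lowest located minimum; barriers are told in electronic energy, at B3LYP-D3(BJ)/def2-SVP; the structures are the gas-phase ones throughout, and a solvent model is laid on them in single-point calculations. For this step a barrier of 22.2 kcal/mol in the gas phase stands beside one of 23.0 kcal/mol in a conductor-like polarizable continuum model of toluene; that makes a shift of +0.8 kcal/mol. With 137 steps of this class counted, eight of ten shifts lie from +0.1 kcal/mol to +0.8 kcal/mol, around a median of +0.6 kcal/mol; this step belongs to those counted and lies at the upper edge of that span. Should a further step of the class come up, the barrier in the conductor-like model of toluene is estimated as the one in the gas phase plus 0.6 kcal/mol, the margin being 0.5 kcal/mol (so far does the span reach from its median); such a margin leaves the continuum model's own error aside; with 0.5 kcal/mol of margin on 0.6 kcal/mol, eight cases of ten share the sign of the shift, while its size runs from +0.1 kcal/mol to +0.8 kcal/mol. Worked through for this step, 22.2 kcal/mol plus 0.6 kcal/mol equals 22.8 kcal/mol; the calculation in the conductor-like model of toluene gives 23.0 kcal/mol, a distance of 0.2 kcal/mol, inside the margin; had nothing been added, 0.8 kcal/mol would lie between the two. With the geometries unchanged, a better level, ωB97M-V/def2-TZVP, gives this step a gas-phase barrier of 38.3 kcal/mol.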